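Question: in the reaction `[CH:2]#[CH:7].CCO[BH:8]OCC>>CCO[B:8](OCC)[CH:2]=[CH2:7]`, which bonds change, and how high is the barrier of this step? The borane `CCO[BH:8]OCC` carries two ethoxy groups on B8, each attached through its oxygen, and H8 as its third substituent. The alkyne `[CH:2]#[CH:7]` is ethyne: C2 and C7 are joined by a triple bond and each bears one hydrogen, with no other group on either carbon; the labels alone tell the two carbons apart. As drawn, from left to right, this step is a hydroboration of an alkyne by a free monomeric borane, boron and hydrogen adding to one side over four centres. The C2-B8 bond forms between boron and one alkyne carbon. The C7-H8 bond forms at the other carbon, and the B8-H8 bond breaks. C2-C7 drops from a triple to a double bond. The product `[CH2:7]=[CH:2][B:8](OCC)OCC` has a new carbon-boron bond and a new carbon-hydrogen bond: C2 now bears B8 and one hydrogen, C7 bears two hydrogens, and B8 has C2 in the place of H8. The two barriers told here count from the separated molecules; in this class two molecules meet at the saddle point; all at B3LYP-D3(BJ)/def2-SVP, geometries and harmonic frequencies too, as ideal gases at 298.15 K and 1 atm each. Zero-point energy, thermal enthalpy and entropy all change on the way up; the first two changes, and minus the temperature times the third, make the electronic barrier a free energy of activation. This step's barrier goes from 33.2 kcal/mol in electronic energy to 43.6 kcal/mol in free energy: by +10.4 kcal/mol. Taken alone the entropy term amounts to +11.2 kcal/mol; joining two freely moving molecules into one unit at the saddle point trades translation and rotation for vibration. Counted over 76 of the class's steps, the correction has a median of +13.5 kcal/mol; the middle four fifths reach from +10.9 kcal/mol to +14.5 kcal/mol; the step told here lies under that range. With only the electronic barrier of a further step in hand: add 13.5 kcal/mol, keep 2.6 kcal/mol as margin; at least four of five counted steps lay inside. Tried on this step: 33.2 kcal/mol and 13.5 kcal/mol add up to 46.7 kcal/mol; the calculation gives 43.6 kcal/mol: 3.1 kcal/mol off, outside the margin.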